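What does the step `ClC(Cl)(Cl)[C:8]([O:3][C@H:7](c1ccccc1)[CH:5]=[CH2:1])=[NH:6]>>ClC(Cl)(Cl)[C:8](=[O:3])[NH:6][CH2:1]/[CH:5]=[CH:7]\c1ccccc1` make and break, what is its barrier, and what does its class allow for on a next step?

The answer starts at the bonds: N6-C1 has to be made and O3-C7 has to be broken. The step drawn here, read from left to right, is a [3,3]-sigmatropic rearrangement of an allylic imidate to an amide (the Overman type).

In the reactant `[CH2:1]=[CH:5][C@H:7]([O:3][C:8](=[NH:6])C(Cl)(Cl)Cl)c1ccccc1`, an imidate, C8 carries a trichloromethyl group and stands in a double bond to N6 and in a single bond to O3. N6 bears one hydrogen. O3 leads to C7, the stereocentre of the molecule, and C7 bears a hydrogen, a phenyl group and C5. C5 bears one hydrogen and stands in a double bond to the terminal methylene carbon C1. The labelled atoms thus make a chain N6, C8, O3, C7, C5, C1, and the new bond joins its two ends. At the saddle point these reacting atoms form a ring of six atoms, a chair.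

Four bonds change their order in the same step: C8-O3 rises to a double bond, C7-C5 rises to a double bond, N6-C8 drops to a single bond, and C5-C1 drops to a single bond. No bond of the trichloromethyl group or the phenyl group changes.

The product `[O:3]=[C:8]([NH:6][CH2:1]/[CH:5]=[CH:7]\c1ccccc1)C(Cl)(Cl)Cl` is an amide. New in it are the carbonyl group at C8, the methylene carbon C1 bound to N6, and the double bond C7-C5, across which C1 and the phenyl group stand cis as drawn. C7 now bears the phenyl group, one hydrogen and no oxygen, and N6 still bears one hydrogen.

The geometries come from B3LYP-D3(BJ)/def2-SVP; the barriers, electronic energies in the gas phase, count from the reactant at its lowest located minimum. The barrier of this step: 37.1 kcal/mol at M06-2X/def2-TZVP; 35.8 kcal/mol at ωB97M-V/def2-TZVP; the move, -1.3 kcal/mol. Its class, 85 steps computed alike, has a median of -2.1 kcal/mol for that change, with eight of ten from -3.0 kcal/mol to -1.4 kcal/mol: this step lies over the upper end of that span. A next step of this class computed alike: its barrier at M06-2X/def2-TZVP plus the class's median, give or take 0.9 kcal/mol, is what to expect at ωB97M-V/def2-TZVP: it held in eight of ten or more of these steps. On this step itself 37.1 kcal/mol with the median added gives 35.0 kcal/mol, 0.8 kcal/mol from the 35.8 kcal/mol at ωB97M-V/def2-TZVP: within that allowance; that allowance is the span's longer side: a step can lie beyond the nearer end of the span and within the allowance; without the median added the miss is 1.3 kcal/mol; this step is itself among the 85 steps counted.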